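The ring to watch has five atoms, and the drawing of the step names them: `C[N:4]=[N+:9]=[N-:3].C[C:5]#[C:8]c1cccnc1>>C[n:4]1[n:9][n:3][c:8](-c2cccnc2)[c:5]1C`. N4, N9 and N3 are the three nitrogens of the chain on the left, with a methyl group on N4, a formal positive charge on N9 and a formal negative charge on N3. C5 and C8 are the two carbons of the triple bond; C5 carries a methyl group and C8 carries the pyridine ring. As drawn, from left to right, this step is a 1,3-dipolar cycloaddition of an azide to an alkyne.

Two new bonds close the ring: N4-C5 and N3-C8. The right side holds every atom of the left, and nothing leaves. N4 and C5 both carry methyl groups, so those two groups land on neighbouring ring atoms. The pyridine ring ends up on the ring carbon joined to N3. N4-N9, N9-N3 and C5-C8 all stay inside the new ring.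

That much I can read from the drawing. When a calculation hands me a barrier for a step like this, I want to know what sort of number I am holding. How high is the pass on the way to the ring? Is that one figure or several for one saddle point? How far does it move when the method is swapped, and when a solvent model goes around the molecules? And where does the path end?

Before any figure, the ground rules: what follows is electronic energy at ωB97M-V/def2-TZVP on geometries from B3LYP-D3(BJ)/def2-SVP in the gas phase, with each barrier counted from the separated molecules, wherever nothing else is named. Between the starting molecules and the ring, the calculation finds a 21.3 kcal/mol barrier in electronic energy above the separated molecules at ωB97M-V/def2-TZVP//B3LYP-D3(BJ)/def2-SVP in the gas phase.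

Now hold the structures still and swap the method: the barrier in electronic energy above the separated molecules in the gas phase, always with the saddle point and the minima on both sides as optimised at B3LYP-D3(BJ)/def2-SVP, comes to 15.8 kcal/mol at B3LYP-D3(BJ)/def2-SVP, 19.6 kcal/mol at B3LYP-D3(BJ)/def2-TZVP, 21.2 kcal/mol at M06-2X/6-311+G(d,p) and 21.3 kcal/mol at ωB97M-V/def2-TZVP. Take the method that built the structures as the reference: going from B3LYP-D3(BJ)/def2-SVP to B3LYP-D3(BJ)/def2-TZVP//B3LYP-D3(BJ)/def2-SVP, in electronic energy in the gas phase, raises the barrier, counted from the separated molecules, by 3.8 kcal/mol. The second comparison uses the same reference: going from B3LYP-D3(BJ)/def2-SVP to M06-2X/6-311+G(d,p)//B3LYP-D3(BJ)/def2-SVP, in electronic energy in the gas phase, raises the barrier, counted from the separated molecules, by 5.4 kcal/mol.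

Solvent models come last. At B3LYP-D3(BJ)/def2-SVP, in electronic energy, a conductor-like polarizable continuum model of acetonitrile in place of the gas phase raises the barrier, counted from the separated molecules, by 1.7 kcal/mol. A second model of that solvent comes next: at B3LYP-D3(BJ)/def2-SVP, in electronic energy, the SMD (solvation model based on density) continuum model of acetonitrile in place of the gas phase moves the barrier, counted from the separated molecules, by 0.9 kcal/mol: the two values count as about the same. Then comes a different solvent: at B3LYP-D3(BJ)/def2-SVP, in electronic energy, the SMD (solvation model based on density) continuum model of toluene in place of the gas phase moves the barrier, counted from the separated molecules, by 0.2 kcal/mol: the two values count as about the same.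

That leaves the far side of the pass, the finished ring. The path ends with a reaction energy of -67.1 kcal/mol in electronic energy between the minima at the two ends of the path at B3LYP-D3(BJ)/def2-SVP in the gas phase. The step has a reaction energy of -69.9 kcal/mol in electronic energy between the minima at the two ends of the path at ωB97M-V/def2-TZVP//B3LYP-D3(BJ)/def2-SVP in the gas phase.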